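Start with the drawn structures: `C1N(CC[CH:9](C)C1)c1c2c(nc(n1)C)sc(c2)-c1ccccc1.[O:3][N:2]1C(c2ccccc2C1=O)=O>>c1cccc(c1)-c1cc2c(nc(nc2N2CC[C:9](CC2)C)C)s1.[N:2]1([OH:3])C(c2c(cccc2)C1=O)=O`. The substrate has a six-membered nitrogen ring, and C9 in that ring carries a methyl group and H9. The ring nitrogen is attached to the fused ring system that bears the phenyl group. The phthalimide oxyl has its oxygen O3 on N2 of the imide. On the right of the arrow, the former H9 sits on O3. Reading across, C9-H9 breaks and H9-O3 forms.

The drawing shows a hydrogen atom transfer to the phthalimide N-oxyl radical.

The forecaster had the drawings, the changing bonds, the method and the questions, but no number. The forecaster reasoned that C9 was remote from the ring nitrogen and that the nitrogen's lone pair would give the radical no direct help. It reasoned that the radical at C9 would be an ordinary tertiary radical. The forecaster judged the bond being broken to be stronger than the bond being formed, so it expected the step to cost energy. The forecaster thought that the electrophilic oxyl radical and the fairly hydridic tertiary hydrogen should give the transition state some polar help. The forecaster expected that the partners would have to give up part of their contact as O3 approached H9, and that this would add to the barrier. It pictured a somewhat late transition state, with H9 closer to O3 than a symmetric position would suggest. The forecaster concluded with a figure for the barrier and a length for each of the two bonds.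

Now to the calculation. The neural network potential OrbMol v2 yielded the structures and energies. The potential stands in for ωB97M-V with def2-TZVPD. A small network trained on similar steps at the potential's target DFT level corrected each electronic energy. Values are gas-phase electronic energy, counted from the two partners' complex.

For the overall step the calculation gives a reaction energy of 13.0 kcal/mol, between the minima at either end, the products staying together as one complex. The hydrogen transfer itself carries a barrier that comes to 22.3 kcal/mol. The blind guess of 17.0 kcal/mol for the barrier lies 5.3 kcal/mol under the calculated value. A single conformer and arrangement of the partners was followed, and a lower one may exist.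

Next come the geometries. The imide part of the structures shows N2-O3 of length 1.25 Å at the path's start, then N2-O3 measuring 1.32 Å in the transition structure, and N2-O3 measuring 1.36 Å at the product end of the path.

On the carbon side, the reactant has C9-H9 measuring 1.09 Å in the path's first minimum, and the saddle point has a C9-H9 distance of 1.32 Å at the saddle. The guess of 1.33 Å for C9-H9 is 0.01 Å longer than the calculated value.

On the oxygen side, the optimised structures have an H9-O3 distance of 1.23 Å in the transition state, and H9-O3 measuring 0.98 Å in the path's last minimum. The blind guess of 1.21 Å for H9-O3 at the saddle point is 0.02 Å shorter than the calculated value. Electronic energies contain no zero-point energy, and a hydrogen moves in this step.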